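`N[NH:9][NH:1][CH2:5][CH2:6]O`

The bonds to be made and broken, C6-H9, C6-C5 and N9-H9, belong to the step `N[NH:9][NH:1][CH2:5][CH2:6]O>>N/[N:9]=[NH+:1]/[CH2-:5].O[CH3:6]`. In this step, as in every member of its class, a carbon-hydrogen bond forms, a carbon-carbon bond breaks, a hydrogen-nitrogen bond breaks and a nitrogen-nitrogen single bond becomes a double bond; the members are steps that start from one molecule, all from a public data set and recomputed here. The class takes in which changing bonds share an atom and leaves out all else in a structure; in size the members go up to 10 non-hydrogen atoms. C6-H9 is the bond that forms, and C6-C5 and N9-H9 are the two that break. The reactant, `N[NH:9][NH:1][CH2:5][CH2:6]O`, is a neutral open chain of six non-hydrogen atoms, with every bond in it drawn single and no ring. A terminal amino group stands at one end, bonded to N9. N9 bears H9 and is joined to N1, which bears one hydrogen of its own and links the three nitrogens to C5. C5 and C6 are both methylene carbons, and C6 carries the hydroxyl group at the far end of the chain. N1 and C5 lie between N9, the atom that holds H9, and C6, the atom that receives it. At the saddle point the reacting atoms H9, N9, N1, C5 and C6 form a ring of five atoms. The step yields two molecules. In `[CH2-:5]/[NH+:1]=[N:9]/N`, N9-N1 rises to a double bond; N1 bears a formal positive charge and C5, now a methylene end, a formal negative charge, which leaves this fragment neutral overall. The other product, `[CH3:6]O`, is methanol, in which C6 bears the former H9 as its third hydrogen. Electronic energies in the gas phase, barriers from the minimum at the reactant end of the path; both levels on geometries from B3LYP-D3(BJ)/def2-SVP. This step's barrier reads 64.6 kcal/mol at B3LYP/def2-SVP and 63.6 kcal/mol at B3LYP-D3(BJ)/def2-SVP, a move by -1.0 kcal/mol. The class's own record, 57 steps computed alike: a median move of -0.4 kcal/mol, eight of ten from -0.9 kcal/mol to +0.3 kcal/mol: this step lies under the lower end of that span. In the median the class hardly moves, by -0.4 kcal/mol: what matters is the allowance; for a next step computed alike expect the barrier at B3LYP-D3(BJ)/def2-SVP within 0.7 kcal/mol of its barrier at B3LYP/def2-SVP plus the class's median: the sum lay that near in eight of ten or more of the steps counted. This step's own barriers, 64.6 kcal/mol at B3LYP/def2-SVP and 63.6 kcal/mol at B3LYP-D3(BJ)/def2-SVP, differ by 1.0 kcal/mol; the class's median added gives a sum of 64.2 kcal/mol, 0.6 kcal/mol away: within the allowance; the allowance is the longer of the span's two sides from the median, so a step beyond the end nearer the median can still lie within the allowance. This step is itself among the 57 steps counted.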